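I start at the reactant end of the path. Every bond still stands as drawn on the left. Here is the reaction I have to think through: `CC/[CH:3]=[N+:6](/C)[CH2-:9].C/[CH:5]=[CH:4]/OC(F)(F)F>>CC[C@@H:3]1[N:6](C)[CH2:9][C@H:4](OC(F)(F)F)[C@H:5]1C`.

I take the left side apart. One molecule is `CC/[CH:3]=[N+:6](/C)[CH2-:9]`. C3 carries an ethyl group and a double bond to N6. N6 carries a methyl group and the formal plus charge. C9 is a methylene end on N6 and carries the formal minus charge. So C3, N6 and C9 make a chain of three atoms. The other molecule is `C/[CH:5]=[CH:4]/OC(F)(F)F`. C5 carries a methyl group. C4 carries an oxygen, and that oxygen carries the trifluoromethyl group. C5 and C4 share the double bond.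

As drawn, from left to right, this step is a 1,3-dipolar cycloaddition of an azomethine ylide to an alkene.

Now the right side. `CC[C@@H:3]1[N:6](C)[CH2:9][C@H:4](OC(F)(F)F)[C@H:5]1C` holds a ring of five atoms: C3, N6, C9, C4 and C5. I check the connections. C3 is bonded to C5, and C9 is bonded to C4. Two bonds must form, then: C3-C5 and C9-C4. C3-N6 drops to a single bond. C5-C4 drops to a single bond. The formal charges on N6 and C9 are gone. The path I follow is the endo one.

That settles the drawing. Now I fix the terms for every number to come. Energies are given in electronic energy at B3LYP-D3(BJ)/def2-SVP in the gas phase and a barrier is counted from the complex of the two partners, unless something else is named. Bond orders are Wiberg bond orders in the IAO basis and charges are IAO charges.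

I commit to watching two pairs of atoms: C3 with C5, and C9 with C4. 2% of the way along the stretch of the path in which the bonds change, the electronic energy at B3LYP-D3(BJ)/def2-SVP in the gas phase lies 2.3 kcal/mol above the complex of the two partners; C3-C5 measures 2.79 Å (bond order 0.08), C9-C4 measures 2.82 Å (0.08).

Where does the transition state lie? The transition state comes at 33% of the stretch of the path in which the bonds change.

How high does it stand? I get a barrier that comes to 4.3 kcal/mol in electronic energy above the complex of the two partners at B3LYP-D3(BJ)/def2-SVP in the gas phase. Beside it stands a barrier that comes to 5.6 kcal/mol in electronic energy above the complex of the two partners at ωB97M-V/def2-TZVP//B3LYP-D3(BJ)/def2-SVP in the gas phase.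

Is that transition state early or late? Early or late is judged here by the bond orders: on average the two forming bonds have come 23% of their way at the transition state (early under 40%, late over 60%), which makes it early; the place on the way, in per cent of the stretch, is a second measure.

Which of C3-C5 and C9-C4 has come further there? C3-C5 and C9-C4 are about equally far along at the transition state.

Do the two bonds change together along the stretch, or one after the other? Along the path C3-C5 and C9-C4 change together. The path has a single stage.

I return to C3 with C5 and C9 with C4, now at a new point of the path. 75% of the way along the stretch of the path in which the bonds change, the electronic energy at B3LYP-D3(BJ)/def2-SVP in the gas phase lies 20.8 kcal/mol below the complex of the two partners; C3-C5 measures 1.92 Å (bond order 0.80), C9-C4 measures 1.94 Å (0.78).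

The path goes on beyond the point at 75% of that stretch: the energy there is still 40.4 kcal/mol above the minimum at the product end of the path. The calculation gives a reaction energy of -61.2 kcal/mol in electronic energy between the minima at the two ends of the path at B3LYP-D3(BJ)/def2-SVP in the gas phase. Endo and exo go by the alkene's methyl group here, and not by its ether group.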